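`CCC[C:6](/[CH:8]=[CH:9]\[CH:2]=[CH2:4])=[C:7]=O`

Read off the structures as drawn, C6 bears a propyl chain and is doubly bonded to the ketene carbon C7, which carries the oxygen, and its remaining substituent is a four-carbon dienyl chain running from C8 through C9 and C2 to C4: `CCC[C:6](/[CH:8]=[CH:9]\[CH:2]=[CH2:4])=[C:7]=O>>CCC[C:6]1=[CH:8][CH:9]=[CH:2][CH2:4][C:7]1=O`. As drawn, from left to right, this step is a six-electron ring closure of a dienylketene to a cyclohexa-2,4-dienone. The propyl chain is attached to C6 through its methylene carbon, and none of its bonds changes. C8, C9 and C2 each bear one hydrogen, C4 is a methylene end with two hydrogens, and C7 bears none. The C8-C9 double bond is drawn with C6 and C2 on the same side. In the reactant, the double bonds C8-C9 and C2-C4 are joined through the single bond C9-C2, and the ketene unit is joined to this diene through the single bond C6-C8. One bond forms: C7-C4, a new bond between the ketene carbon and the methylene end. No bond breaks, and no hydrogen changes its atom. C6-C8 rises to a double bond, and C9-C2 rises to a double bond. C7-C6 drops to a single bond, as do C8-C9 and C2-C4. The carbon-oxygen double bond at C7 is drawn in both structures. The product holds a new six-membered ring, in which C7 is a ring ketone carbon bonded to C4 and C6, C4 is a ring methylene, and C6 is a ring alkene carbon bearing the propyl chain. The geometries come from B3LYP-D3(BJ)/def2-SVP; the barriers, electronic energies in the gas phase, count from the reactant at its lowest located minimum. 9.6 kcal/mol at B3LYP-D3(BJ)/def2-SVP, 12.2 kcal/mol at ωB97M-V/def2-TZVP: this step's barrier moves by +2.6 kcal/mol between the two. Among the 66 steps of its class computed alike the median move is +2.7 kcal/mol; between +2.2 kcal/mol and +3.2 kcal/mol lie eight of ten: this step lies inside that span. In eight of ten or more of these steps the class's median, added to the barrier at B3LYP-D3(BJ)/def2-SVP, gave the barrier at ωB97M-V/def2-TZVP to within 0.5 kcal/mol: on a next step of the class computed alike allow for that much. On this step itself 9.6 kcal/mol with the median added gives 12.3 kcal/mol, 0.1 kcal/mol from the 12.2 kcal/mol at ωB97M-V/def2-TZVP: within that allowance; with nothing added the two barriers lie 2.6 kcal/mol apart; this step is itself among the 66 steps counted.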